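Which ways can this chlorine-bearing ring and its sulfur partner combine, and what barrier does each way have?

Let us begin with what all four ways share. They start from the same two molecules. The diene is `Cl[C:3]1=[CH:1]C[CH:4]=[CH:9]1`, a five-membered ring with a chlorine on C3. Its partner is `C[CH:8]=[S:6]`, with a double bond between C8 and S6 and a methyl group on C8. One of the four reactions, as drawn, is `Cl[C:3]1=[CH:1]C[CH:4]=[CH:9]1.C[CH:8]=[S:6]>>C[C@H:8]1[C@H:1]2C[C@H:4]([CH:9]=[C:3]2Cl)[S:6]1`.

Read that drawing slowly. Two new bonds form, one from C8 and one from S6, and they reach the ring at C1 and C4. The reacting atoms form a ring of six atoms at the transition state. Look at the rest of the drawn change. C3-C9 rises to a double bond. C1-C3 drops to a single bond. C9-C4 drops to a single bond. C8-S6 drops to a single bond. All of this is common to the four paths.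

Now for the fork. The two ends of the diene differ: C1 is joined to C3, the carbon with the chlorine, and C4 is joined to C9, which carries a hydrogen. The chlorine is the inner substituent in the path names. If S6 bonds to C4, then C8 bonds to C1, and the path is called sulfur opposite inner substituent. If S6 bonds to C1, then C8 bonds to C4, and the path is called sulfur near inner substituent. Each pairing also comes as exo and as endo, and that makes four paths. The exo sulfur opposite inner substituent path leads to `C[C@@H]1S[C@H]2C=C(Cl)[C@@H]1C2`, the exo sulfur near inner substituent path to `C[C@H]1S[C@H]2C[C@@H]1C=C2Cl`, the endo sulfur opposite inner substituent path to `C[C@H]1S[C@H]2C=C(Cl)[C@@H]1C2`, and the endo sulfur near inner substituent path to `C[C@@H]1S[C@H]2C[C@@H]1C=C2Cl`.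

When we speak of bond changes below, the bond orders are of Wiberg's kind, in the IAO basis, at B3LYP-D3(BJ)/def2-SVP. So we have three questions to carry along. How far has each new bond come at each transition state? What barrier does each path have? What else can be set side by side?

Take the exo sulfur opposite inner substituent path, with C1-C8 and C4-S6 as its new bonds. C1-C8 has covered 36% of the way to its product bond order at the transition state of the exo sulfur opposite inner substituent path, and C4-S6 has covered 27% of the way to its product bond order. For the energies that come next, unless something else is named, barriers are counted from the separated molecules and given in electronic energy, in the gas phase, at ωB97M-V/def2-TZVP//B3LYP-D3(BJ)/def2-SVP. Here the calculation comes to a barrier on the exo sulfur opposite inner substituent path of 6.5 kcal/mol in electronic energy above the separated molecules at ωB97M-V/def2-TZVP//B3LYP-D3(BJ)/def2-SVP in the gas phase.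

Turn to the exo sulfur near inner substituent path, where the new bonds are C4-C8 and C1-S6. C4-C8 has covered 35% of the way to its product bond order at the transition state of the exo sulfur near inner substituent path, and C1-S6 has covered 32% of the way to its product bond order. C4-C8 and C1-S6 are about equally far along at the transition state of the exo sulfur near inner substituent path. This path has a barrier on the exo sulfur near inner substituent path of 7.7 kcal/mol in electronic energy above the separated molecules at ωB97M-V/def2-TZVP//B3LYP-D3(BJ)/def2-SVP in the gas phase.

The endo sulfur opposite inner substituent path makes the same pair of bonds as its exo partner, C1-C8 and C4-S6. C1-C8 has covered 36% of the way to its product bond order at the transition state of the endo sulfur opposite inner substituent path, and C4-S6 has covered 30% of the way to its product bond order. The calculation assigns it a barrier on the endo sulfur opposite inner substituent path of 5.7 kcal/mol in electronic energy above the separated molecules at ωB97M-V/def2-TZVP//B3LYP-D3(BJ)/def2-SVP in the gas phase.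

That leaves the endo sulfur near inner substituent path, with C4-C8 and C1-S6. C4-C8 has covered 36% of the way to its product bond order at the transition state of the endo sulfur near inner substituent path, and C1-S6 has covered 33% of the way to its product bond order. C4-C8 and C1-S6 are about equally far along at the transition state of the endo sulfur near inner substituent path. This path shows a barrier on the endo sulfur near inner substituent path of 6.9 kcal/mol in electronic energy above the separated molecules at ωB97M-V/def2-TZVP//B3LYP-D3(BJ)/def2-SVP in the gas phase.

Now put the barriers next to each other, beginning with the two opposite paths. The barrier in electronic energy above the separated molecules at ωB97M-V/def2-TZVP//B3LYP-D3(BJ)/def2-SVP in the gas phase of the endo sulfur opposite inner substituent path and that of the exo sulfur opposite inner substituent path lie 0.8 kcal/mol apart, which counts as about the same. The endo sulfur opposite inner substituent path and the exo sulfur opposite inner substituent path lie too close to name a winner.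

Next come the near paths. Going from the endo sulfur near inner substituent path to the endo sulfur opposite inner substituent path lowers the barrier in electronic energy above the separated molecules at ωB97M-V/def2-TZVP//B3LYP-D3(BJ)/def2-SVP in the gas phase by 1.2 kcal/mol, from 6.9 kcal/mol to 5.7 kcal/mol. For the exo pair, the barrier in electronic energy above the separated molecules at ωB97M-V/def2-TZVP//B3LYP-D3(BJ)/def2-SVP in the gas phase on the exo sulfur opposite inner substituent path, 6.5 kcal/mol, is lower than that on the exo sulfur near inner substituent path, 7.7 kcal/mol. Across the pairings, the barrier in electronic energy above the separated molecules at ωB97M-V/def2-TZVP//B3LYP-D3(BJ)/def2-SVP in the gas phase on the exo sulfur opposite inner substituent path, 6.5 kcal/mol, and that on the endo sulfur near inner substituent path, 6.9 kcal/mol, are about the same. The four paths span a range of 2.0 kcal/mol between the lowest and the highest value of the barrier in electronic energy above the separated molecules at ωB97M-V/def2-TZVP//B3LYP-D3(BJ)/def2-SVP in the gas phase in the series.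

Where on the path do the transition states stand? The transition state is early in all four paths.

How evenly do the two new bonds form? The opposite paths have a synchronicity of 0.86 at the transition state of the exo sulfur opposite inner substituent path and a synchronicity of 0.90 at the transition state of the endo sulfur opposite inner substituent path. The near paths have a synchronicity of 0.95 at the transition state of the exo sulfur near inner substituent path and a synchronicity of 0.96 at the transition state of the endo sulfur near inner substituent path.

Finally, look at the products of the four paths: in rising order of the reaction energy in electronic energy between the separate, relaxed molecules of the two sides at ωB97M-V/def2-TZVP//B3LYP-D3(BJ)/def2-SVP in the gas phase: the endo sulfur opposite inner substituent path, -33.0 kcal/mol, and the endo sulfur near inner substituent path, -32.7 kcal/mol, and the exo sulfur opposite inner substituent path, -32.7 kcal/mol, and the exo sulfur near inner substituent path, -32.4 kcal/mol, about the same.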